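A: Start from the drawings. The first compound, `C1O[C@H]1[C@H:1]1[CH2:3][O:2]1`, is two three-membered ethers joined carbon to carbon; the second, `C[C@H:1]1[CH2:3][O:2]1`, carries a methyl group at that place. The varied group stands on C1 itself, an atom that gives up two bonds.

B: Which bonds are those?

A: C1-H1 breaks and the ring bond C1-C3 breaks, while C3-H1 forms. Written out for the first compound: `C1O[C@H]1[C@@H:1]1[O:2][CH2:3]1>>C1O[C@H]1[C-:1]=[O+:2][CH3:3]`. O2 stays bound to both carbons.

B: What would one say about the group on C1 from the structures alone?

A: The forecaster reasoned that C1 becomes short of electrons at the saddle point, and that the group on it should count by what it feeds in. It thought the methyl group would be a clean donor. The forecaster judged that the oxygen of the oxiran-2-yl group would pull density away from C1 and weaken whatever donation that ring could offer. It also reasoned that O2 should supply the main support in both compounds. The forecaster expected the methyl member to have the lower barrier by a moderate gap.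

B: Conventions before energies, please.

A: Throughout, the level is ωB97M-V/def2-TZVP//B3LYP-D3(BJ)/def2-SVP in the gas phase and the energies are given in electronic energy, unless something else is named; a barrier is counted from the minimum at the reactant end of the path. On the order of the two barriers, the blind forecast that the methyl member would have the lower barrier does not hold: the barrier in electronic energy above the minimum at the reactant end of the path at ωB97M-V/def2-TZVP//B3LYP-D3(BJ)/def2-SVP in the gas phase for the methyl member, 76.6 kcal/mol, is higher than that for the oxiran-2-yl member, 74.3 kcal/mol.

B: And from one member to the other?

A: By the computed energies, the barrier in electronic energy above the minimum at the reactant end of the path at ωB97M-V/def2-TZVP//B3LYP-D3(BJ)/def2-SVP in the gas phase of the oxiran-2-yl member lies 2.3 kcal/mol below that of the methyl member. The blind forecast of 2.0 kcal/mol for the gap by which the methyl member would lie below the other, both barriers taken in electronic energy above the minimum at the reactant end of the path at ωB97M-V/def2-TZVP//B3LYP-D3(BJ)/def2-SVP in the gas phase, came out 4.3 kcal/mol too large.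

B: Now the saddle points. The hydrogen leaves the carbon that bears the group.

A: For that bond, C1-H1 at the transition state of the methyl member, 1.44 Å, and that bond at the transition state of the oxiran-2-yl member, 1.45 Å, are about the same. At its landing place, C3-H1 at the transition state of the methyl member, 1.24 Å, and that bond at the transition state of the oxiran-2-yl member, 1.23 Å, are about the same.

B: What of the ring bond?

A: In the optimised structures C1-C3 at the transition state of the methyl member, 1.85 Å, and C3-C1 at the transition state of the oxiran-2-yl member, 1.84 Å, are about the same.

B: How far along are the bonds, counted by bond order?

A: A definition comes with that: the bond orders are of Wiberg's kind, in the IAO basis, at B3LYP-D3(BJ)/def2-SVP. With it, the mean share of their change in bond order that the three forming and breaking bonds have made at the transition state of the methyl member, 60%, and that at the transition state of the oxiran-2-yl member, 62%, are about the same. As to evenness, the synchronicity at the transition state of the methyl member, 0.97, and that at the transition state of the oxiran-2-yl member, 0.97, are about the same.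

B: Where does each saddle point lie on its path?

A: The transition state of the oxiran-2-yl member is late, and the transition state of the methyl member is central.

B: Where do the two steps end?

A: At the product minima, the reaction energy in electronic energy between the minima at the two ends of the path at ωB97M-V/def2-TZVP//B3LYP-D3(BJ)/def2-SVP in the gas phase for the methyl member, 44.6 kcal/mol, and that for the oxiran-2-yl member, 44.6 kcal/mol, are about the same.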